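Two bonds have to be made in `[CH:8]#[N+:1][CH2-:6].C[N:4]=[CH2:7]>>C[N:4]1[CH2:6][N:1]=[CH:8][CH2:7]1`, C8-C7 and C6-N4, and C7-N4 drops to a single bond. As drawn, from left to right, this step is a 1,3-dipolar cycloaddition of a nitrile ylide to an imine. The nitrile ylide `[CH:8]#[N+:1][CH2-:6]` is a chain of three heavy atoms: C8 carries one hydrogen and a triple bond to N1, N1 carries the formal positive charge, and C6, a methylene end, carries the formal negative charge. The imine `C[N:4]=[CH2:7]` has a methyl group on N4 and a double bond from N4 to C7, the second methylene end of the step. On the product side stands `C[N:4]1[CH2:6][N:1]=[CH:8][CH2:7]1`, a neutral five-membered ring with two nitrogen atoms. The triple bond of the ylide appears there as a carbon-nitrogen double bond. Neither N1 nor C6 bears a formal charge in the product. N4 now has three carbon neighbours: its methyl group, C6 and C7. Reaction energies are differences between the separate, relaxed molecules of the two sides; both levels are run on one set of geometries, from B3LYP-D3(BJ)/def2-SVP; electronic energies in the gas phase are used throughout. At B3LYP-D3(BJ)/def2-SVP this step's reaction energy is -62.7 kcal/mol; at B3LYP-D3(BJ)/def2-TZVP it is -57.7 kcal/mol: a shift of +5.0 kcal/mol. Over 45 counted steps of this class, the shift has its median at +5.9 kcal/mol; +5.2 kcal/mol to +7.0 kcal/mol holds eight of ten; this step, one of those counted, lies under that span. On a further step of the class, the class's rule gives that step's reaction energy at B3LYP-D3(BJ)/def2-TZVP as the one at B3LYP-D3(BJ)/def2-SVP plus 5.9 kcal/mol, give or take 1.1 kcal/mol, as far as that span reaches from the median; what the margin covers is the shift's spread among the counted steps, not the error of either level. On this step: -62.7 kcal/mol plus 5.9 kcal/mol gives -56.8 kcal/mol; the value computed at B3LYP-D3(BJ)/def2-TZVP is -57.7 kcal/mol; the two values lie 0.9 kcal/mol apart, inside the margin; a step beyond the span's end nearer the median can still lie inside the margin, which is the span's longer side. On the same geometries the more reliable ωB97M-V/def2-TZVP gives this step a reaction energy of -67.6 kcal/mol.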